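`C[C@@:2]1(c2ccc(F)cc2)[CH2:9][C:6](=O)[O:3]1`

The bonds to be made and broken, C9-C6, C2-O3, C9-C2 and O3-C6, carry their atom labels in `C[C@@:2]1(c2ccc(F)cc2)[CH2:9][C:6](=O)[O:3]1>>C[C:2](c1ccc(F)cc1)=[CH2:9].O=[C:6]=[O:3]`. As drawn, from left to right, this step is a loss of carbon dioxide from a beta-lactone ([2+2] cycloreversion to an alkene). The reactant holds a four-membered ring of C2, O3, C6 and C9. C6 is the carbonyl carbon of that ring, bonded to O3, to C9 and, by a double bond, to an oxygen outside the ring. C9 is a methylene carbon between C6 and C2. C2 is the drawn stereocentre: beyond O3 and C9, it bears a methyl group and a phenyl ring with a fluorine para to the point of attachment. C9-C6 breaks and C2-O3 breaks, two ring bonds that share no atom. C9-C2 rises to a double bond, which gives the alkene, with C9 as its methylene end and no stereo mark at C2. O3-C6 rises to a double bond, and C6 departs between its two oxygens as carbon dioxide.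

Barriers are told in electronic energy, at B3LYP-D3(BJ)/def2-SVP; each barrier stands above the reactant at its lowest located minimum; a solvent model enters by single points alone, on the geometries optimised in the gas phase. The barrier of this step is 30.0 kcal/mol in the gas phase, 22.9 kcal/mol in a conductor-like polarizable continuum model of acetonitrile; the shift with the change of medium is -7.1 kcal/mol. Looking at all 172 counted steps of this class, a median shift of -4.1 kcal/mol is found, and a span of -6.8 kcal/mol to -0.6 kcal/mol for eight of ten; this step, itself counted, lies below that span. For a further step that belongs to this class, the barrier in the gas phase less 4.1 kcal/mol serves as the estimate of the one in the conductor-like model of acetonitrile; the margin that goes with the estimate is 3.5 kcal/mol (so far does the span reach from its median); the margin takes up the spread of the shift: how near a continuum model comes to a real solvent is another matter; the margin of this class is larger than half of its median shift (3.5 kcal/mol against 4.1 kcal/mol): in eight of ten counted steps the barrier shifts the same way, by -6.8 kcal/mol at one end and -0.6 kcal/mol at the other. Taking this step as the case, 30.0 kcal/mol less 4.1 kcal/mol is 25.9 kcal/mol; the barrier computed in the conductor-like model of acetonitrile is 22.9 kcal/mol; the gap, 3.0 kcal/mol, lies inside the margin; with nothing taken off the gap would be 7.1 kcal/mol; a step past the span's end nearer the median may still be inside the margin, which goes by the longer side.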